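The groups on the reacting atoms can be read off the step as drawn: `CC(=O)OCc1cc[c:5](-[c:6]2[n:3][o:8][c:7](=O)[o:4]2)cc1>>CC(=O)OCc1cc[c:5]([N:3]=[C:6]=[O:4])cc1.O=[C:7]=[O:8]`. The step drawn here, read from left to right, is a loss of carbon dioxide from a dioxazolone to an isocyanate (the Lossen type).

The reactant, `CC(=O)OCc1cc[c:5](-[c:6]2[n:3][o:8][c:7](=O)[o:4]2)cc1`, is a benzene ring with two substituents para to each other. One is an acetoxymethyl group, a methylene carbon that carries an acetate ester. The other is a five-membered heterocycle made up of two carbons, two oxygens and one nitrogen, joined to the benzene ring through a single carbon-carbon bond. In this ring C6 is the carbon attached to the aryl carbon C5, and C7 is a carbonyl carbon whose exocyclic oxygen lies outside the ring. The acetoxymethyl group stands para to C5, and the two ring positions flanking C5 carry hydrogen. None of the reacting atoms bears a hydrogen.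

The product side has two molecules. The first, `CC(=O)OCc1cc[c:5]([N:3]=[C:6]=[O:4])cc1`, is an aryl isocyanate, in which nitrogen N3 is the atom attached to the benzene ring, and C6 stands between N3 and O4. The second, `O=[C:7]=[O:8]`, is carbon dioxide, made up of C7, O8 and the exocyclic oxygen of the carbonyl group. One bond is new: C5-N3 forms, so the aryl carbon C5 has nitrogen as its partner on this side. Three bonds are gone: C5-C6, N3-O8 and C7-O4 break. C6-O4 rises to a double bond, and O8-C7 rises to a double bond.

Throughout this class one molecule becomes two; geometries, harmonic frequencies and energies are all computed at B3LYP-D3(BJ)/def2-SVP in the gas phase; for both reaction energies the reactant side's energy is taken off the product side's: a difference between the separate, relaxed molecules of the two sides; each species counts as an ideal gas at 1 atm, 298.15 K. For this step the calculation gives a reaction energy of -41.2 kcal/mol in electronic energy and of -54.9 kcal/mol in free energy: its correction is -13.7 kcal/mol. One molecule ends as two, so vibration has turned into free motion: the entropy term alone comes to -12.3 kcal/mol; beside the entropy term stands -1.4 kcal/mol of zero-point energy and thermal enthalpy. For the 8,144 computed steps of whatever class in which one molecule becomes two, the largest with 24 non-hydrogen atoms, the median correction is -15.1 kcal/mol, four in five from -17.1 kcal/mol to -13.3 kcal/mol; for a step whose class is not counted, that gives: electronic reaction energy less 15.1 kcal/mol, margin 2.0 kcal/mol. That margin comes from the steps counted, most of which lose a small molecule, and does not hold for every class: many steps that split a molecule take off about 18 kcal/mol. Narrowed to this class (256 counted steps) the median correction is -14.1 kcal/mol and four in five fall between -14.6 kcal/mol and -13.7 kcal/mol; the step told here stands at the upper end of that range. For a further step of the class: take 14.1 kcal/mol off its electronic reaction energy to obtain the one in free energy; margin 0.5 kcal/mol, as far as that range reaches from the median; the two margins come from how far the corrections scatter; the error of the level itself is in neither. On this step, by the count of molecules alone, -41.2 kcal/mol less 15.1 kcal/mol gives -56.3 kcal/mol, 1.4 kcal/mol from the computed -54.9 kcal/mol: inside the count's margin of 2.0 kcal/mol. With the class's median instead, -41.2 kcal/mol less 14.1 kcal/mol makes -55.3 kcal/mol, 0.4 kcal/mol away from the computed -54.9 kcal/mol, inside the class's margin of 0.5 kcal/mol; on this step the class's rule is the closer of the two.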